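The opening thought on seeing `[CH2:3]=[NH+:9][CH2-:1].FC(F)C[C:4]#[CH:8]>>FC(F)C[C:4]1=[CH:8][CH2:3][NH:9][CH2:1]1` is of a ring closing. C1 and C3 are the two carbon ends of one molecule, both joined to N9, and C4 and C8 are the two carbons of a triple bond. N9 carries a formal positive charge and C1 a formal negative one, while C3 is joined to N9 by a double bond. C4 bears a chain that ends in the difluoromethyl group, and C8 bears only hydrogen. Two new bonds must form, C3-C8 and C1-C4, and a five-membered ring results with N9 in it. C4 and C8 stay joined by a double bond in that ring, and C3-N9 and N9-C1 both end as single bonds.

As drawn, from left to right, this step is a 1,3-dipolar cycloaddition of an azomethine ylide to an alkyne. Partner A is `[CH2:3]=[NH+:9][CH2-:1]`, which bears C1, C3 and N9, and partner B is `[CH:8]#[C:4]CC(F)F`, which bears C4 and C8.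

How high should the barrier be? The forecaster reasoned that partner A was an extremely reactive dipole with a small frontier gap. Barriers toward simple alkynes should then be low, even with no activating group on the alkyne. The forecaster thought the difluoromethyl group would slightly lower the acceptor orbital of partner B. That pull should trim the barrier a little, but the forecaster judged the group too remote to do much.

Where on the path should the transition state lie? The forecaster pictured the dipole as very electron-rich. The forecaster argued that the product would gain a ring and two strong sigma bonds for the loss of weak pi bonds. The forecaster concluded that the reaction should be strongly exothermic and the transition state early, with both forming bonds still long.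

What should the two forming bonds look like? The forecaster expected mild asynchronicity, with C3-C8 somewhat shorter than C1-C4. The forecaster reasoned that the substituent on C4 should make that terminus lag.

What stands at the top of the path? At the transition state the reacting atoms form a ring of five atoms. The optimised structure carries a single imaginary frequency of 266i cm-1.

The saddle point shows C3-C8 at 2.52 Å at the transition state. The forecast of 2.22 Å for C3-C8 came out 0.30 Å too short. The carbon that bears the chain comes next, with C1-C4 at 2.52 Å. The forecast of 2.35 Å for C1-C4 came out 0.17 Å too short. The finished ring has C3-C8 at 1.51 Å at the product end of the path and C1-C4 at 1.52 Å.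

Where on the path does that structure sit? Charges are IAO charges and bond orders are Wiberg bond orders in the IAO basis, at B3LYP-D3(BJ)/def2-SVP. The new contacts show C3-C8 with a bond order of 0.20 at the transition state and C1-C4 with a bond order of 0.19. The two forming bonds have made 17% of their change in bond order on average. The blind forecast that the transition state would be early holds: this is an early transition state. Among the bonds already present, the structure has C8-C4 with a bond order of 2.66 at the transition state, C3-N9 with a bond order of 1.37 and N9-C1 with a bond order of 1.36.

Do the two new bonds move as a pair? The path has a single stage, and along the path C3-C8 and C1-C4 change together. C3-C8 and C1-C4 are about equally far along at the transition state, with a synchronicity of 0.98 at the transition state. Of the stretching of the two forming bonds in the imaginary mode, C3-C8 makes up 53%.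

Which way does charge run between the partners? The frontier orbitals come in two pairings: the gap from the HOMO of partner B to the LUMO of partner A at B3LYP-D3(BJ)/def2-SVP, 7.9 eV, is larger than the gap from the HOMO of partner A to the LUMO of partner B at B3LYP-D3(BJ)/def2-SVP, 5.0 eV. Partner A has given up 0.13 e of charge at the transition state, and partner B has taken up 0.13 e of charge at the transition state.

What does it cost to reach that structure? Unless something else is named, barriers are counted from the separated molecules and given in electronic energy, in the gas phase, at ωB97M-V/def2-TZVP//B3LYP-D3(BJ)/def2-SVP. The price of deforming each partner comes next: the electronic distortion energy of partner A at B3LYP-D3(BJ)/def2-SVP in the gas phase, 4.1 kcal/mol, is smaller than that of partner B, 5.5 kcal/mol. Opposite that cost stands an electronic interaction energy of -10.8 kcal/mol between the two distorted partners at the transition state at B3LYP-D3(BJ)/def2-SVP in the gas phase.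

Across the arrow as a whole stands a reaction energy of -88.2 kcal/mol in electronic energy between the separate, relaxed molecules of the two sides at ωB97M-V/def2-TZVP//B3LYP-D3(BJ)/def2-SVP in the gas phase. The climb comes out as a barrier of 3.7 kcal/mol in electronic energy above the complex of the two partners at ωB97M-V/def2-TZVP//B3LYP-D3(BJ)/def2-SVP in the gas phase. The last figure is a barrier of 0.4 kcal/mol in electronic energy above the separated molecules at ωB97M-V/def2-TZVP//B3LYP-D3(BJ)/def2-SVP in the gas phase. The blind forecast of 8.5 kcal/mol for the barrier in electronic energy above the separated molecules at ωB97M-V/def2-TZVP//B3LYP-D3(BJ)/def2-SVP in the gas phase came out 8.1 kcal/mol too high.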